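The bonds to be made and broken are named by the atom labels of the reaction as drawn: `C[C:7]1=[CH:9][CH:2]=[CH:4]C1.N#C[C:3]#[CH:1]>>C[C@:7]12C[C@H:4]([CH:2]=[CH:9]1)[CH:1]=[C:3]2C#N`. The step drawn here, read from left to right, is a Diels-Alder reaction with an alkyne as the dienophile. C7-C3 forms and C4-C1 forms, the two new bonds of the product side. C7-C9 drops to a single bond and C2-C4 drops to a single bond, while C9-C2 rises to a double bond. C3-C1, triple on the left, drops to a double bond. The left side holds a methylcyclopentadiene and cyanoacetylene. The first is a five-membered ring of C7, C9, C2, C4 and a methylene carbon that links C4 to C7; its diene unit ends at C7, which bears the methyl group, and at C4, which bears a hydrogen. The second carries its cyano group on C3 and a hydrogen on C1. The right side holds one bicyclic molecule. C7 and C4 are its bridgehead carbons, spanned by the methylene carbon, and a new six-membered ring runs through C7, C9, C2, C4, C1 and C3. In the product C7 has four carbon neighbours, while C4 has three and a hydrogen. Electronic energies in the gas phase are used throughout; one set of geometries, optimised at B3LYP-D3(BJ)/def2-SVP, serves both levels; by reaction energy is meant the difference between the separate, relaxed molecules of the two sides. The reaction energy of this step is -30.3 kcal/mol at B3LYP/def2-SVP, -38.2 kcal/mol at B3LYP-D3(BJ)/def2-SVP: a shift of -7.9 kcal/mol. In this class, with 121 steps counted, the median shift is -8.6 kcal/mol and eight of ten fall between -10.8 kcal/mol and -6.9 kcal/mol; this step, one of those counted, lies inside that span. With a further step of this class in hand, the reaction energy at B3LYP-D3(BJ)/def2-SVP is estimated as the one at B3LYP/def2-SVP less 8.6 kcal/mol; 2.2 kcal/mol is the margin (how far that span reaches from its median); it is the shift's spread that the margin measures: how near either level comes to the true value is another matter. For this step the rule yields -30.3 kcal/mol less 8.6 kcal/mol, that is -38.9 kcal/mol; at B3LYP-D3(BJ)/def2-SVP the calculation gives -38.2 kcal/mol, 0.7 kcal/mol away, inside the margin.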